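The question: follow the step `C[Se@@:2](=[O:9])[CH2:8][CH2:1]c1ccc(C#N)cc1>>C[Se:2][OH:9].N#Cc1ccc([CH:1]=[CH2:8])cc1` along its path, from the reactant end to the product end, and state where its transition state lies and how high its barrier is.

The reactant end of the path is `C[Se@@:2](=[O:9])[CH2:8][CH2:1]c1ccc(C#N)cc1`. The selenium atom Se2 carries a methyl group, a double bond to O9 and a single bond to the methylene carbon C8. C8 is joined to C1, and C1 carries H1, a further hydrogen and a benzene ring with a cyano group in the para position. Going from O9 through Se2, C8 and C1 leads to H1.

As drawn, from left to right, this step is a selenoxide syn elimination.

Comparing the two sides of the arrow names the changes. H1-O9 forms. H1-C1 breaks. C8-Se2 breaks. C1-C8 rises to a double bond, and Se2-O9 drops to a single bond. The products are `C[Se:2][OH:9]`, in which Se2 keeps its methyl group and O9 carries the former H1, and `[CH2:8]=[CH:1]c1ccc(C#N)cc1`, in which C1 and C8 make up the carbon-carbon double bond beside the ring. The cyano group and the ring take part in none of these changes. What the drawing leaves open is the course of these changes along the path and the height of the barrier.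

For what comes now, unless something else is named, an energy here is an electronic energy at B3LYP-D3(BJ)/def2-SVP in the gas phase, and a barrier is counted from the minimum at the reactant end of the path. Bond orders are Wiberg bond orders in the IAO basis and charges are IAO charges.

The atoms to look at along the path are H1, O9 and Se2. At 24% of the stretch of the path in which the bonds change the electronic energy at B3LYP-D3(BJ)/def2-SVP in the gas phase is 12.6 kcal/mol above the minimum at the reactant end of the path, with H1-O9 at 1.61 Å (bond order 0.15), H1-C1 at 1.14 Å (0.75), C8-Se2 at 2.26 Å (0.72).

Where does the transition state lie? The transition state comes at 37% of the stretch of the path in which the bonds change.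

How high is the path at that saddle point? The calculation gives a barrier in electronic energy above the minimum at the reactant end of the path at B3LYP-D3(BJ)/def2-SVP in the gas phase that comes to 17.3 kcal/mol. Beside it comes a barrier in electronic energy above the minimum at the reactant end of the path at ωB97M-V/def2-TZVP//B3LYP-D3(BJ)/def2-SVP in the gas phase that comes to 23.4 kcal/mol.

How far have H1-O9, H1-C1 and C8-Se2 come at the transition state, by their bond orders? The three forming and breaking bonds have made 45% of their change in bond order at the transition state, on average: by that measure (under 40% early, over 60% late) it is central; where it lies on the way, in per cent of the stretch, is another measure.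

Do H1-C1 and H1-O9 change together or one after the other? Along the path H1-C1 and H1-O9 change together. H1-C1 and H1-O9 are about equally far along at the transition state.

Where does C8-Se2 stand at the transition state? At the transition state, H1-C1 is further along than C8-Se2, and H1-O9 is further along than C8-Se2 at the transition state. The path runs in one stage.

Then look again at H1, O9 and Se2. At 75% of the stretch of the path in which the bonds change the electronic energy at B3LYP-D3(BJ)/def2-SVP in the gas phase is 2.5 kcal/mol above the minimum at the reactant end of the path, with H1-O9 at 0.99 Å (bond order 0.80), H1-C1 at 1.93 Å (0.07), C8-Se2 at 2.68 Å (0.18).

The point at 75% of that stretch is not the path's end: its energy stands 8.7 kcal/mol above the minimum at the product end of the path. The step has a reaction energy in electronic energy between the minima at the two ends of the path at B3LYP-D3(BJ)/def2-SVP in the gas phase that comes to -6.2 kcal/mol.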